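`C[O:5][CH2:7][C@:2](C)(N)[CH2:6]O`

C2 carries a methyl group and an amino group and is bonded to two methylene carbons, C6 and C7. C6 bears a hydroxyl group; C7 bears the methoxy oxygen O5, whose other neighbour is a methyl group. The reaction as drawn is `C[O:5][CH2:7][C@:2](C)(N)[CH2:6]O>>C[O:5][C@:2](C)(N)[CH2:7][CH2:6]O`. Which bonds must change? C7-C6 forms and C2-O5 forms, while C2-C6 breaks and C7-O5 breaks. At the transition state the reacting atoms form a ring of four atoms.

What does a first reading of these groups promise? The forecaster reasoned that overlap in so small a cyclic array would be poor and that the exchange would be very costly. The forecaster reasoned that loss of C2-C6 would leave cationic character on C2 for the nitrogen lone pair to stabilise. It reasoned that O5 would donate into that vacancy and that C2-O5 would form while C2-C6 stretched. The forecaster expected C2-C6 to change before C2-O5. The forecaster argued that bonds of comparable strength would be exchanged and that the transition state should sit near the middle of the path. It concluded that this uneven ordering would give the path two stages through a single transition state.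

Terms need settling before any number is trusted: the level is B3LYP-D3(BJ)/def2-SVP in the gas phase and the energies are given in electronic energy, unless something else is named; a barrier is counted from the minimum at the reactant end of the path. Charges are IAO charges and bond orders are Wiberg bond orders in the IAO basis.

Where do C2-C6 and C7-O5 stand at a point on the way up? At 24% of the stretch of the path in which the bonds change the electronic energy at B3LYP-D3(BJ)/def2-SVP in the gas phase is 72.1 kcal/mol above the minimum at the reactant end of the path, with C7-C6 at 2.27 Å (bond order 0.14), C2-O5 at 2.47 Å (0.04), C2-C6 at 2.12 Å (0.55), C7-O5 at 1.82 Å (0.62). And where does the transition state lie? The transition state lies at 40% of the stretch of the path in which the bonds change. The blind forecast that the transition state would be central holds: judged by how far the bond changes have come at the transition state, 49% on average (under 40% early, over 60% late), the transition state is central; the per cent of the stretch says where it lies on the way, which is another measure.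

How high is that saddle point? The climb comes out as a 91.7 kcal/mol barrier in electronic energy above the minimum at the reactant end of the path at ωB97M-V/def2-TZVP//B3LYP-D3(BJ)/def2-SVP in the gas phase. Beside it stands an 87.2 kcal/mol barrier in electronic energy above the minimum at the reactant end of the path at B3LYP-D3(BJ)/def2-SVP in the gas phase. The blind forecast of 82.0 kcal/mol for the barrier in electronic energy above the minimum at the reactant end of the path at B3LYP-D3(BJ)/def2-SVP in the gas phase was 5.2 kcal/mol too low.

Does C2-C6 really change sooner than C2-O5? The blind forecast that C2-C6 would change before C2-O5 along the path holds: along the path C2-O5 lags behind C2-C6. And how do C7-C6 and C2-O5, the two bonds that form, compare in sequence? Along the path C2-O5 lags behind C7-C6. On the form of the path as a whole, the blind forecast that the path would run in two stages does not hold: along the path the bonds change in one stage.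

How much of C2-O5 exists at a point past the transition state? At 75% of the stretch of the path in which the bonds change the electronic energy at B3LYP-D3(BJ)/def2-SVP in the gas phase is 41.6 kcal/mol above the minimum at the reactant end of the path, with C7-C6 at 1.54 Å (bond order 0.96), C2-O5 at 2.14 Å (0.52), C2-C6 at 2.42 Å (0.01), C7-O5 at 2.45 Å (0.01). At 75% of that stretch the path is not yet at its end: the energy there lies 45.8 kcal/mol above the minimum at the product end of the path. The calculation gives a reaction energy of -4.2 kcal/mol in electronic energy between the minima at the two ends of the path at B3LYP-D3(BJ)/def2-SVP in the gas phase.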